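At the reactant end of the path there are two separate molecules, and no bond joins them yet: `C[N+:6](=[CH2:2])[N-:5]C(=O)C(F)(F)F.C[C:3](CO)=[CH2:8]>>C[N:6]1[CH2:2][CH2:8][C@@:3](C)(CO)[N:5]1C(=O)C(F)(F)F`.

The step drawn here, read from left to right, is a 1,3-dipolar cycloaddition of an azomethine imine to an alkene.

The first molecule, `[CH2:2]=[N+:6](C)[N-:5]C(=O)C(F)(F)F`, is built around the two nitrogens N6 and N5. N6 carries a methyl group and a formal positive charge, and it is double-bonded to the methylene carbon C2. N5 carries a formal negative charge and the trifluoroacetyl group. The second molecule, `[CH2:8]=[C:3](C)CO`, has a double bond between its methylene end C8 and C3, and C3 also carries a methyl group and a hydroxymethyl group.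

Reading across the arrow, two bonds form: C2-C8 and N5-C3. C2-N6 drops to a single bond, and C8-C3 drops to a single bond. The drawn product, `CN1CC[C@@](C)(CO)N1C(=O)C(F)(F)F`, holds a five-membered ring, with the trifluoroacetyl group on one nitrogen and the methyl and hydroxymethyl groups on one carbon. The transition state on this path has the endo shape. What stays open is where that transition state lies on the path, how high it stands, and in what order the two new bonds change.

The path needs its terms fixed first. For the energies, unless something else is named, barriers are counted from the complex of the two partners and given in electronic energy, in the gas phase, at B3LYP-D3(BJ)/def2-SVP. For the bonds, bond orders are Wiberg bond orders in the IAO basis and charges are IAO charges.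

Start with the atom pairs C2 with C8 and N5 with C3: 1% into the stretch of the path in which the bonds change, the electronic energy at B3LYP-D3(BJ)/def2-SVP in the gas phase stands at 2.4 kcal/mol above the complex of the two partners; C2-C8 is 2.70 Å long (bond order 0.09), N5-C3 is 2.78 Å long (0.05).

Where does the transition state lie? Early or late is judged here by the bond orders: on average the two forming bonds have come 22% of their way at the transition state (early under 40%, late over 60%), which makes it early; the place on the way, in per cent of the stretch, is a second measure. In the second measure, 28% of the stretch of the path in which the bonds change lies before the transition state.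

How high does it stand? The calculation finds a 4.4 kcal/mol barrier in electronic energy above the complex of the two partners at B3LYP-D3(BJ)/def2-SVP in the gas phase. Beside that barrier stands a 7.4 kcal/mol barrier in electronic energy above the complex of the two partners at ωB97M-V/def2-TZVP//B3LYP-D3(BJ)/def2-SVP in the gas phase.

Do C2-C8 and N5-C3 change together, or one after the other? Along the path C2-C8 changes before N5-C3. Bond by bond, C2-C8 reaches half of its change at 41% of the stretch of the path in which the bonds change, and N5-C3 reaches half of its change at 63% of that stretch. Along the path the bonds change in one stage.

Beyond the transition state, the atoms to look at are again C2, C8, N5 and C3. 75% into the stretch of the path in which the bonds change, the electronic energy at B3LYP-D3(BJ)/def2-SVP in the gas phase stands at 18.8 kcal/mol below the complex of the two partners; C2-C8 is 1.58 Å long (bond order 0.94), N5-C3 is 2.04 Å long (0.58). At 75% of that stretch the path is not yet at its end: the energy there lies 27.0 kcal/mol above the minimum at the product end of the path. The step as drawn has a -45.8 kcal/mol reaction energy in electronic energy between the minima at the two ends of the path at B3LYP-D3(BJ)/def2-SVP in the gas phase.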